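Faced with `c1ccc([C:6]#[N+:9][S-:7])cc1.Cl[C:1]#[CH:4]>>Cl[c:1]1[c:6](-c2ccccc2)[n:9][s:7][cH:4]1`, the forecaster reasoned that this dipole would be a reactive one. As drawn, from left to right, this step is a 1,3-dipolar cycloaddition of a nitrile sulfide to an alkyne. Partner A is `[S-:7][N+:9]#[C:6]c1ccccc1`, which bears C6, S7 and N9, and partner B is `[CH:4]#[C:1]Cl`, which bears C1 and C4. Let us read the drawing slowly on the board. In partner A, C6 carries the phenyl ring and is joined to N9, and N9 is joined to S7, the atom with the formal negative charge. In partner B, C1 bears the chlorine and C4 bears the hydrogen. Two bonds must form, C6-C1 and S7-C4. The product on the right holds a five-membered ring with nitrogen and sulfur side by side, and the phenyl ring and the chlorine stand on neighbouring ring carbons.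

What does that mean for the path? The forecaster reasoned that a reactive dipole forming a ring like this one would make the step strongly exothermic. It concluded that the transition state should be early with both new bonds still long. Then the two lengths. The forecaster judged that sulfur was a large atom with a long bond to carbon in the product. It expected S7-C4 at the transition state to be considerably longer than C6-C1. And the height of the barrier? The forecaster reasoned that an early transition state for a reactive dipole and an activated alkyne would keep the barrier above the complex down.

We can now look at the saddle point in the calculation. Along the path the bonds change in one stage, and the saddle itself carries a single imaginary frequency of 398i cm-1. We take the carbon-carbon contact to begin with, and the optimised structure has C6-C1 measuring 2.37 Å at the transition state. The forecast of 2.25 Å for C6-C1 came out 0.12 Å too short, which counts as a hit. Over on the sulfur side of the board we write S7-C4 measuring 2.66 Å. The forecast of 2.55 Å for S7-C4 came out 0.11 Å too short, which counts as a hit. For scale we put down the same two contacts in the finished ring, C6-C1 measuring 1.45 Å at the product end of the path and S7-C4 measuring 1.72 Å. And the motion that carries the system over the saddle? Of the stretching of the two forming bonds in the imaginary mode, C6-C1 makes up 79%.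

How far have the bonds come? For that we fix our terms: by bond order is meant the Wiberg bond order in the IAO basis, by charge the IAO charge, at B3LYP-D3(BJ)/def2-SVP. The bond order of C6-C1 at the transition state, 0.21, and that of S7-C4, 0.25, are about the same. The two bonds drawn triple in the partners show a C6-N9 bond order of 2.18 at the transition state and a C1-C4 bond order of 2.56. Written as progress, C6-C1 has made 17% of its change in bond order, and S7-C4 has made 21% of its change in bond order. On average the two forming bonds stand at 19% of their change in bond order, and we write beside it a synchronicity of 0.91 at the transition state. At the transition state, S7-C4 and C6-C1 are about equally far along. The blind forecast that the transition state would be early holds: the transition state is early.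

Now the energies. The level is ωB97X-D/def2-TZVP//B3LYP-D3(BJ)/def2-SVP in the gas phase, the energies are given in electronic energy and a barrier is counted from the complex of the two partners, unless something else is named. We begin with the frontier orbitals of the two partners. Partner A offers the HOMO of partner A at -5.7 eV at B3LYP-D3(BJ)/def2-SVP and the LUMO of partner A at -1.9 eV at B3LYP-D3(BJ)/def2-SVP. Partner B offers the HOMO of partner B at -7.5 eV at B3LYP-D3(BJ)/def2-SVP and the LUMO of partner B at 0.9 eV at B3LYP-D3(BJ)/def2-SVP. The gap from the HOMO of partner A to the LUMO of partner B at B3LYP-D3(BJ)/def2-SVP, 6.7 eV, is larger than the gap from the HOMO of partner B to the LUMO of partner A at B3LYP-D3(BJ)/def2-SVP, 5.6 eV. Turning to the charge on each partner, partner A has given up 0.10 e of charge at the transition state, and partner B has taken up 0.10 e of charge at the transition state. Across the whole path we have a reaction energy that comes to -82.9 kcal/mol between the minima at the two ends of the path, in electronic energy at ωB97X-D/def2-TZVP//B3LYP-D3(BJ)/def2-SVP in the gas phase. That leaves the height of the pass on our board. The climb to the saddle point comes out as a barrier of 19.6 kcal/mol above the complex of the two partners, in electronic energy at ωB97X-D/def2-TZVP//B3LYP-D3(BJ)/def2-SVP in the gas phase. The blind forecast of 12.5 kcal/mol for the barrier in electronic energy above the complex of the two partners at ωB97X-D/def2-TZVP//B3LYP-D3(BJ)/def2-SVP in the gas phase came out 7.1 kcal/mol too low.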